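Question: for the fragmentation `C[CH:4](N)[NH:2][CH:5]=O>>[H]/[N:2]=[C:4](/C)N.O=[CH2:5]`, say where the transition state lies, in what sequence the bonds change, and how high the barrier is.

Start with the drawn structures. The reactant `C[CH:4](N)[NH:2][CH:5]=O` has a carbon C4 that carries four things: a methyl group, a free amino group, the hydrogen H4 and the nitrogen N2. N2 bears one hydrogen of its own and is joined to the formyl carbon C5, which holds a hydrogen and a doubly bonded oxygen. The products are `[H]/[N:2]=[C:4](/C)N` and `O=[CH2:5]`. Reading one side against the other, C4-H4 breaks, C5-H4 forms and N2-C5 breaks, while C4-N2 rises to a double bond. C4 and C5 both hang on N2, so the reacting atoms C4, H4, C5 and N2 make a ring of four atoms at the transition state.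

What would one expect from the structures alone? The forecaster reasoned that H4 travels as a hydride between two carbons held at a sharp angle, and it reasoned that poor overlap at the bridging hydrogen should make the shift costly. It thought that the amino group on C4 could feed its lone pair toward that carbon as H4 leaves, and that the oxygen on C5 could take up density as H4 arrives. The forecaster judged that this help should trim the cost without removing it. On the sequence, the forecaster expected the loss of H4 from C4 to be the easier part, so that C4-H4 should go ahead of C5-H4. It expected N2-C5 to stay nearly intact at the saddle point and to part only afterwards. The path would then run as a transfer stage and a cleavage stage over one transition state. With H4 about midway and the cleavage still to come, the forecaster pictured the transition state as central.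

Now the path itself, from the reactant end. Two conventions are needed. For the energies, barriers are counted from the minimum at the reactant end of the path; unless something else is named they are given in electronic energy, in the gas phase, at B3LYP-D3(BJ)/def2-SVP. For the bonds, by bond order is meant the Wiberg bond order in the IAO basis, by charge the IAO charge.

The place to look is H4 between its two carbons, with N2-C5 as the bystander to check. The calculation finds that 51% into the stretch of the path in which the bonds change, the electronic energy at B3LYP-D3(BJ)/def2-SVP in the gas phase stands at 56.3 kcal/mol above the minimum at the reactant end of the path; C5-H4 is 1.54 Å long (bond order 0.25), C4-H4 is 1.36 Å long (0.59), N2-C5 is 1.50 Å long (0.91).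

Where does the top of the path stand? In the calculation, the transition state lies at 58% of the stretch of the path in which the bonds change. On its position, the blind forecast that the transition state would be central holds: judged by how far the bond changes have come, the transition state is central.

Next, the sequence of the two bonds to H4. By the calculation, C4-H4 is half changed at 53% of the stretch of the path in which the bonds change, and C5-H4 is half changed at 55% of that stretch. On this pair, the blind forecast that C4-H4 would change before C5-H4 along the path does not hold: along the path C4-H4 and C5-H4 change together.

What of the bond from nitrogen to the formyl carbon? According to the calculation, N2-C5 is half changed at 76% of the stretch of the path in which the bonds change, and along the path C5-H4 changes before N2-C5. On the shape of the path, the blind forecast that the path would run in two stages does not hold: the path has a single stage.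

Near the product end the thing to check is how much of N2-C5 remains once H4 has settled on C5. The calculation finds that 98% into the stretch of the path in which the bonds change, the electronic energy at B3LYP-D3(BJ)/def2-SVP in the gas phase stands at 35.2 kcal/mol above the minimum at the reactant end of the path; C5-H4 is 1.12 Å long (bond order 0.91), C4-H4 is 2.50 Å long (0.00), N2-C5 is 2.11 Å long (0.23).

Finally the height. The calculation gives a 64.3 kcal/mol barrier in electronic energy above the minimum at the reactant end of the path at B3LYP-D3(BJ)/def2-SVP in the gas phase. A single-point check on the same geometries gives a 65.7 kcal/mol barrier in electronic energy above the minimum at the reactant end of the path at ωB97M-V/def2-TZVP//B3LYP-D3(BJ)/def2-SVP in the gas phase. On the height, the blind forecast of 48.0 kcal/mol for the barrier in electronic energy above the minimum at the reactant end of the path at B3LYP-D3(BJ)/def2-SVP in the gas phase came out 16.3 kcal/mol too low.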